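In `CCC[C:8]#[N+:2][S-:5].c1cc([C:6]#[CH:7])co1>>CCC[c:8]1[n:2][s:5][cH:7][c:6]1-c1ccoc1` the bonds I have to make are C8-C6 and S5-C7, and nothing is drawn as broken outright. The step drawn here, read from left to right, is a 1,3-dipolar cycloaddition of a nitrile sulfide to an alkyne. The nitrile sulfide `CCC[C:8]#[N+:2][S-:5]` is a short chain: a propyl group on C8, C8 triple-bonded to N2, and N2 bonded to S5, with a formal plus on N2 and a formal minus on S5. The alkyne `[CH:7]#[C:6]c1ccoc1` is a furan ring with an ethynyl group on one of its beta carbons. C6 is the alkyne carbon attached to the furan ring, and C7 is the terminal alkyne carbon, carrying a hydrogen. The product `CCC[c:8]1[n:2][s:5][cH:7][c:6]1-c1ccoc1` is an isothiazole, a five-membered ring with sulfur and nitrogen bonded to each other, and it carries no formal charges. C8-C6 joins the carbon with the propyl group to the carbon with the furan ring, so those two groups stand on neighbouring ring atoms. S5-C7 ties the sulfur, which bears no group of its own, to the carbon with the hydrogen. C8-N2 and C6-C7, drawn as triple bonds on the left, are ring bonds of the isothiazole on the right.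

Each reaction energy is taken between the separate, relaxed molecules of the two sides; the two levels differ in how the energy is computed, not in the structures: the geometries are those of B3LYP-D3(BJ)/def2-SVP; the comparison is of electronic energies in the gas phase. This step's reaction energy is -69.5 kcal/mol at B3LYP/def2-SVP and -78.9 kcal/mol at B3LYP-D3(BJ)/def2-SVP; that is a shift of -9.4 kcal/mol. Within the class, over 396 counted steps, the median shift is -8.8 kcal/mol, with eight of ten between -10.6 kcal/mol and -7.0 kcal/mol; this step is among those counted and lies inside that span. For a further step in this class, the class's rule gives that step's reaction energy at B3LYP-D3(BJ)/def2-SVP as the one at B3LYP/def2-SVP less 8.8 kcal/mol, usually to within 1.8 kcal/mol, that span's farthest reach from its median; what the margin covers is the shift's spread among the counted steps, not the error of either level. For this step the rule yields -69.5 kcal/mol less 8.8 kcal/mol, that is -78.3 kcal/mol; the calculation at B3LYP-D3(BJ)/def2-SVP has -78.9 kcal/mol; the difference, 0.6 kcal/mol, is inside the margin.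

How often such an estimate holds was counted on some computed cases of the class; for further cases it may hold less often.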